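`O=[c:3]1[o:5][n:2][c:8](-[c:1]2ccc(OC(F)(F)F)o2)[o:9]1`

How high is the barrier of the step below, and how does that number depend on the kind of energy and on the starting point of the count?

The five-membered ring of the reactant runs through C3, O5, N2, C8 and O9. C3 carries an exocyclic oxygen as well as its two ring oxygens, and N2 sits between O5 and C8. C8 bears a furan ring through C1, and the other carbon next to the furan oxygen bears the trifluoromethoxy group. The step as drawn is `O=[c:3]1[o:5][n:2][c:8](-[c:1]2ccc(OC(F)(F)F)o2)[o:9]1>>O=[C:3]=[O:5].FC(F)(F)Oc1cc[c:1]([N:2]=[C:8]=[O:9])o1`. The step drawn here, read from left to right, is a loss of carbon dioxide from a dioxazolone to an isocyanate (the Lossen type).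

As drawn, C1-N2 forms, while C1-C8, N2-O5 and C3-O9 break. C8-O9 rises to a double bond in the isocyanate, and O5-C3 rises to a double bond in carbon dioxide.

The forecaster reasoned that the N2-O5 bond would be weak and would cost comparatively little to break. It expected the furan to migrate well from C8 to N2 with its pi system bridging the two atoms. The forecaster thought the trifluoromethoxy group would only slightly weaken this donation. The forecaster judged the transition state to be early and concerted over three bonds. The forecaster expected energy to be released because one molecule would become two, a very stable carbon dioxide would form, and strong cumulated double bonds would replace the weak nitrogen-oxygen bond.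

Now the height of the barrier. What follows is electronic energy at ωB97M-V/def2-TZVP on geometries from B3LYP-D3(BJ)/def2-SVP in the gas phase, with each barrier counted from the reactant at its lowest located minimum, wherever nothing else is named. For the bare electronic energy, the calculation finds a barrier that comes to 43.8 kcal/mol in electronic energy above the reactant at its lowest located minimum at ωB97M-V/def2-TZVP//B3LYP-D3(BJ)/def2-SVP in the gas phase. The blind forecast of 31.0 kcal/mol for the barrier in electronic energy above the reactant at its lowest located minimum at ωB97M-V/def2-TZVP//B3LYP-D3(BJ)/def2-SVP in the gas phase turned out 12.8 kcal/mol too low.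

Zero-point energy enters next, giving a barrier that comes to 40.8 kcal/mol in electronic energy with zero-point energy above the reactant at its lowest located minimum at ωB97M-V/def2-TZVP//B3LYP-D3(BJ)/def2-SVP in the gas phase. Enthalpy brings a barrier that comes to 41.4 kcal/mol in enthalpy above the reactant at its lowest located minimum at ωB97M-V/def2-TZVP//B3LYP-D3(BJ)/def2-SVP in the gas phase. Passing to free energy, one reaches a barrier that comes to 39.9 kcal/mol in free energy (harmonic, 1 atm) above the reactant at its lowest located minimum at ωB97M-V/def2-TZVP//B3LYP-D3(BJ)/def2-SVP in the gas phase. The treatment of low modes is the next choice, and it yields a barrier that comes to 40.1 kcal/mol in free energy (low modes after Grimme, 1 atm) above the reactant at its lowest located minimum at ωB97M-V/def2-TZVP//B3LYP-D3(BJ)/def2-SVP in the gas phase.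

A standard state names the reference concentration of each dissolved species to which a free energy is referred. The harmonic treatment on this footing yields a barrier that comes to 39.9 kcal/mol in free energy (harmonic, 1 M) above the reactant at its lowest located minimum at ωB97M-V/def2-TZVP//B3LYP-D3(BJ)/def2-SVP in the gas phase. The treatment of low modes on the same footing yields a barrier that comes to 40.1 kcal/mol in free energy (low modes after Grimme, 1 M) above the reactant at its lowest located minimum at ωB97M-V/def2-TZVP//B3LYP-D3(BJ)/def2-SVP in the gas phase.

The same saddle point can also be counted from the minimum at the reactant end of the path, which yields a barrier that comes to 43.3 kcal/mol in electronic energy above the minimum at the reactant end of the path at ωB97M-V/def2-TZVP//B3LYP-D3(BJ)/def2-SVP in the gas phase.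

Where does the step lead? The step has a reaction energy that comes to -40.9 kcal/mol in electronic energy between the separate, relaxed molecules of the two sides at ωB97M-V/def2-TZVP//B3LYP-D3(BJ)/def2-SVP in the gas phase. The blind forecast of -36.0 kcal/mol for the reaction energy in electronic energy between the separate, relaxed molecules of the two sides at ωB97M-V/def2-TZVP//B3LYP-D3(BJ)/def2-SVP in the gas phase turned out 4.9 kcal/mol too high. The path also has a reaction energy that comes to -44.7 kcal/mol in electronic energy between the minima at the two ends of the path at ωB97M-V/def2-TZVP//B3LYP-D3(BJ)/def2-SVP in the gas phase. The calculation also reports a reaction energy that comes to -50.0 kcal/mol in electronic energy between the minima at the two ends of the path at B3LYP-D3(BJ)/def2-SVP in the gas phase.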